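`CO[C:3]1=[C:9](O[Si](C)(C)C)[CH2:8][C:4](=O)[O:7][CH2:5]1`

One thing differs between the two structures: the group on C9. In `CO[C:3]1=[C:9](O[Si](C)(C)C)[CH2:8][C:4](=O)[O:7][CH2:5]1` C9 carries a trimethylsiloxy group, bonded through its oxygen. In `CCC(=O)[C:9]1=[C:3](OC)[CH2:5][O:7][C:4](=O)[CH2:8]1` C9 carries a propanoyl group, bonded through its carbonyl carbon. The rest is identical. C3 carries a methoxy group in both. I draw the ring with its labels: `CO[C:3]1=[C:9](O[Si](C)(C)C)[CH2:8][C:4](=O)[O:7][CH2:5]1`. The ring has six atoms. O7 lies between C4 and C5, and C4 bears the carbonyl oxygen.

Now the step: `CO[C:3]1=[C:9](O[Si](C)(C)C)[CH2:8][C:4](=O)[O:7][CH2:5]1>>CO[C:3]([C:9](O[Si](C)(C)C)=[CH2:8])=[CH2:5].O=[C:4]=[O:7]`. C8-C4 breaks. C5-O7 breaks. C4 and O7 leave as carbon dioxide, and O7-C4 rises to a double bond. C8-C9 rises to a double bond, C3-C5 rises to a double bond, and C9-C3 drops to a single bond. What remains is a diene. So C9 forms no bond and breaks none. Its two ring bonds only change order. The group stands on an atom next to C8, one end of a breaking bond.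

What does the swap do to the barrier? What does it do at C8-C4, and what at C5-O7? Where does each step end?

I need a number for the barrier. What follows is electronic energy at ωB97M-V/def2-TZVP on geometries from B3LYP-D3(BJ)/def2-SVP in the gas phase wherever nothing else is named, with each barrier counted from the reactant at its lowest located minimum. In the calculation, from the trimethylsiloxy member to the propanoyl member the barrier in electronic energy above the reactant at its lowest located minimum at ωB97M-V/def2-TZVP//B3LYP-D3(BJ)/def2-SVP in the gas phase goes up by 15.6 kcal/mol, from 36.6 kcal/mol to 52.2 kcal/mol.

Now I look at the two transition states, one bond at a time. The transition state is central in both members. C8 is bonded to C9. I take C8-C4 now. How long is it at each saddle point? In the optimised structures, C8-C4 at the transition state of the trimethylsiloxy member, 1.66 Å, is shorter than that bond at the transition state of the propanoyl member, 1.75 Å. How far has this bond gone in each? I count that in bond order, and by bond order is meant the Wiberg bond order in the IAO basis, at B3LYP-D3(BJ)/def2-SVP. The share of its change in bond order that C8-C4 has made at the transition state of the trimethylsiloxy member, 21%, is smaller than that at the transition state of the propanoyl member, 35%.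

C5-O7 is my next bond. C5 is bonded to C3, and C3 to C9. At the saddle points, C5-O7 at the transition state of the propanoyl member, 2.19 Å, is longer than that bond at the transition state of the trimethylsiloxy member, 2.15 Å. And its change in bond order? The share of its change in bond order that C5-O7 has made at the transition state of the trimethylsiloxy member, 68%, and that at the transition state of the propanoyl member, 70%, are about the same.

I hold the two bonds of one member side by side. Which one has come further? C5-O7 is further along than C8-C4 at the transition state of the trimethylsiloxy member, and at the transition state of the propanoyl member, C5-O7 is further along than C8-C4.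

Then the end of the step. The trimethylsiloxy member leaves `C=C(OC)C(=C)O[Si](C)(C)C` beside carbon dioxide. The propanoyl member leaves `C=C(OC)C(=C)C(=O)CC` beside carbon dioxide. On the energy of the whole step, the reaction energy in electronic energy between the separate, relaxed molecules of the two sides at ωB97M-V/def2-TZVP//B3LYP-D3(BJ)/def2-SVP in the gas phase for the trimethylsiloxy member, -3.7 kcal/mol, is lower than that for the propanoyl member, -0.2 kcal/mol.

Does the barrier go along with the C8-C4 distance at the transition state?

In this pair the lower barrier in electronic energy above the reactant at its lowest located minimum at ωB97M-V/def2-TZVP//B3LYP-D3(BJ)/def2-SVP in the gas phase goes with the shorter C8-C4 distance at the transition state.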